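`Cl[C:3]#[N+:7][O-:2].CC(C)(Br)[CH:9]=[O:5]`

Student: How do these two molecules become one ring, and how high is the climb on the way there?

Tutor: Begin with the bonds that have to be made, C3-O5 and O2-C9, and then keep the drawing in front of you: `Cl[C:3]#[N+:7][O-:2].CC(C)(Br)[CH:9]=[O:5]>>CC(C)(Br)[C@H:9]1[O:2][N:7]=[C:3](Cl)[O:5]1`. Neither of those two bonds exists on the left side. No bond has to be broken outright, yet O5-C9 drops to a single bond, and C3-N7 is drawn triple on the left and double on the right.

Now walk along each partner. In `[O-:2][N+:7]#[C:3]Cl` the atoms run in a chain from chlorine through C3 and N7 to O2, with the positive formal charge on N7 and the negative one on O2. In `CC(C)(Br)[CH:9]=[O:5]` the carbonyl carbon C9 holds O5, one hydrogen and a carbon that bears bromine and two methyl groups. That bromine-bearing carbon stays as it is on both sides of the drawing.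

Read the ring in `CC(C)(Br)[C@H:9]1[O:2][N:7]=[C:3](Cl)[O:5]1` round from C9: O2, then N7, then C3, then O5, and back to C9. That makes five ring atoms, and no formal charge is left. C9 ends up bonded to both O2 and O5, while C3 holds N7, O5 and chlorine.

The step drawn here, read from left to right, is a 1,3-dipolar cycloaddition of a nitrile oxide to a carbonyl group.

Before any numbers, a word on what they mean: what follows is electronic energy at B3LYP-D3(BJ)/def2-SVP in the gas phase, with each barrier counted from the complex of the two partners, wherever nothing else is named. Likewise, by bond order is meant the Wiberg bond order in the IAO basis, by charge the IAO charge. Along the path the bonds change in one stage.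

Start the walk along the path by watching two pairs of atoms, C3 with O5 and O2 with C9. At 3% of the stretch of the path in which the bonds change, the electronic energy at B3LYP-D3(BJ)/def2-SVP in the gas phase is 7.0 kcal/mol above the complex of the two partners, with C3-O5 at 2.38 Å (bond order 0.04), O2-C9 at 2.48 Å (0.07).

Where does the transition state lie? The transition state lies at 38% of the stretch of the path in which the bonds change.

How high is it? The climb comes out as a 13.3 kcal/mol barrier at B3LYP-D3(BJ)/def2-SVP in the gas phase, in electronic energy, above the complex of the two partners, and as a 14.0 kcal/mol barrier at ωB97M-V/def2-TZVP//B3LYP-D3(BJ)/def2-SVP in the gas phase, in electronic energy, above the complex of the two partners.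

How far have C3-O5 and O2-C9 come at that saddle point? Early or late is judged here by the bond orders: on average the two forming bonds have come 28% of their way at the transition state (early under 40%, late over 60%), which makes it early; the place on the way, in per cent of the stretch, is a second measure.

Now turn back to the same two pairs of atoms, C3 with O5 and O2 with C9, on the far side of the saddle point. At 76% of the stretch of the path in which the bonds change, the electronic energy at B3LYP-D3(BJ)/def2-SVP in the gas phase is 6.7 kcal/mol below the complex of the two partners, with C3-O5 at 1.52 Å (bond order 0.85), O2-C9 at 1.86 Å (0.65). From the point at 76% of that stretch the energy has 26.0 kcal/mol yet to fall to the minimum at the product end of the path. For the step as a whole, the calculation gives a -32.7 kcal/mol reaction energy at B3LYP-D3(BJ)/def2-SVP in the gas phase, in electronic energy, between the minima at the two ends of the path. B3LYP-D3(BJ)/def2-SVP puts this step's reaction energy too high: on the same geometries ωB97M-V/def2-TZVP gives -43.2 kcal/mol.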